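Bonds to make and to rework, labels as in `COC(=O)[C:4]#[N+:1][N-:7]C.C[C:9]#[C:6]Br>>COC(=O)[c:4]1[n:1][n:7](C)[c:6](Br)[c:9]1C`, are C4-C9, N7-C6, C4-N1 and C9-C6. As drawn, from left to right, this step is a 1,3-dipolar cycloaddition of a nitrile imine to an alkyne.

Start with the nitrile imine, `C[N-:7][N+:1]#[C:4]C(=O)OC`. Reading along its chain: a methyl group sits on N7, N7 is joined to N1, N1 is joined to C4 by a triple bond, and C4 carries the methyl ester group. As drawn, N1 has the formal plus charge and N7 the formal minus charge, on neighbouring atoms, and the molecule is neutral overall. Its two ends are C4 and N7, with N1 in the middle.

The alkyne, `C[C:9]#[C:6]Br`, has C9 and C6 joined by a triple bond. C9 carries a methyl group and C6 carries the bromine, and neither alkyne carbon has a hydrogen on it.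

Each end of the nitrile imine takes one alkyne carbon. C4-C9 forms, joining the ester-bearing carbon to the methyl-bearing carbon of the alkyne. N7-C6 forms, joining the methylated nitrogen to the bromine-bearing carbon. That makes two new bonds. C4-N1 drops to a double bond as drawn, and so does C9-C6, each of them a triple bond in its reactant. No bond to the bromine, to the ester group or to either methyl group changes.

New in the product is a ring closed through C4, N1, N7, C6 and C9. C4 bears the ester group, C9 a methyl group, C6 the bromine and N7 its methyl group, N1 bears no substituent, and the formal charges are gone.

Both barriers count from the separated molecules, at B3LYP-D3(BJ)/def2-SVP in the gas phase, with geometries and harmonic frequencies of that level; in this class two molecules meet at the saddle point. Zero-point energy is what a molecule's vibrations keep at absolute zero; a barrier takes in its change from starting point to saddle point. 5.9 kcal/mol in electronic energy, 6.7 kcal/mol with zero-point energy: a correction of +0.8 kcal/mol. Over 108 counted reactions of the class: a median of +0.8 kcal/mol, +0.5 kcal/mol to +1.1 kcal/mol for four in five. A margin of 0.3 kcal/mol around the electronic barrier plus 0.8 kcal/mol took in at least four in five of these reactions: keep it for a further reaction. Here: 6.7 kcal/mol by the sum, 6.7 kcal/mol by the calculation: 0.0 kcal/mol apart, inside the margin.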